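Here is the step on the board, as drawn: `[H]/N=C\N(C)[CH:3]([NH2:2])[CH3:6]>>[H]/N=C\N(C)/[CH:3]=[N:2]/[H].[CH4:6]`.

The forecaster thought of an elimination of methane through a ring of four atoms. Let us read the drawing with that in mind. C3 carries the methyl carbon C6, the nitrogen N2 with its hydrogen H2, and a nitrogen of the amidine unit. Across the arrow, C6-H2 forms, N2-H2 breaks, C3-C6 breaks, and C3-N2 rises to a double bond. Methane leaves, and an imine stays attached to the amidine nitrogen.

The forecaster reasoned that a ring this small would be costly to reach. It argued that H2 would have to move to a carbon that would itself be losing its bond to C3. The forecaster thought the methyl carbon would be a poor acceptor of hydrogen. It assumed that no polar pull would help the transfer along. The forecaster expected some relief from the amidine nitrogen on C3, which should delocalise the positive character developing there. It expected conjugation in the product imine to help as well, but it judged that the help would be limited.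

For the transition state the forecaster pictured H2 roughly midway between N2 and C6. It reasoned that H2 would sit slightly closer to N2, since N2-H2 would be the bond giving way and C6 a soft acceptor. The forecaster concluded that a midway hydrogen and a partly broken C3-C6 would make the transition state central.

Now we go to the calculation, and we begin with the energy. Energies are given in electronic energy at B3LYP-D3(BJ)/def2-SVP in the gas phase, unless something else is named, and a barrier is counted from the minimum at the reactant end of the path. The path has a single stage. How high is the climb? The calculation gives a 91.5 kcal/mol barrier in electronic energy above the minimum at the reactant end of the path at B3LYP-D3(BJ)/def2-SVP in the gas phase. The blind forecast of 75.0 kcal/mol for the barrier in electronic energy above the minimum at the reactant end of the path at B3LYP-D3(BJ)/def2-SVP in the gas phase was 16.5 kcal/mol too low. Next comes a 4.0 kcal/mol reaction energy in electronic energy between the minima at the two ends of the path at B3LYP-D3(BJ)/def2-SVP in the gas phase.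

Let us follow the hydrogen across the ring. On the nitrogen side we find N2-H2 measuring 1.02 Å at the reactant end of the path and N2-H2 measuring 1.25 Å at the transition state. The forecast of 1.30 Å for N2-H2 was 0.05 Å too long, which counts as a hit. On the carbon side the optimised structures have C6-H2 measuring 1.10 Å at the product end of the path and C6-H2 measuring 1.58 Å at the transition state. The forecast of 1.50 Å for C6-H2 was 0.08 Å too short, which counts as a hit. The carbon-carbon bond appears in the calculation as C3-C6 measuring 1.53 Å at the reactant end of the path and C3-C6 measuring 2.32 Å at the transition state.

Distances alone leave us wanting a second measure, so we add a column to the board. By bond order is meant the Wiberg bond order in the IAO basis, by charge the IAO charge. For the two bonds to H2 we write a bond order of 0.26 for C6-H2 at the transition state and a bond order of 0.43 for N2-H2. The two bonds at C3 carry a bond order of 0.26 for C3-C6 and a bond order of 1.16 for C3-N2.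

What do the four ring atoms carry? N2 goes on the board with a charge of -0.54 e on N2 at the reactant end of the path and a charge of -0.63 e on N2 at the transition state. For H2 we note a charge of 0.24 e on H2 at the reactant end of the path and a charge of 0.30 e on H2 at the transition state. C3 has a charge of 0.12 e on C3 at the reactant end of the path and a charge of 0.24 e on C3 at the transition state. C6 has a charge of -0.40 e on C6 at the reactant end of the path and a charge of -0.74 e on C6 at the transition state.

How far has each bond travelled? C6-H2 has covered 27% of the way to its product bond order; N2-H2 has covered 53% of the way to its product bond order; C3-C6 has covered 74% of the way to its product bond order. On average the three forming and breaking bonds stand at 52% of their change in bond order, and the calculation adds a synchronicity of 0.76 at the transition state.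

That brings us to the look of the saddle point. The blind forecast that the transition state would be central holds: this is a central transition state.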